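The reaction `CCO[C:4]1=[C:6](C)[N:3](C)[C:7](=[O:8])[C:10]1=[O:2]>>CCO[C:4](/[C:6](C)=[N:3]/C)=[C:10]=[O:2].[C-:7]#[O+:8]` has two bonds to break, N3-C7 and C7-C10, and none that forms between atoms unbonded at the start. The step drawn here, read from left to right, is a loss of carbon monoxide from a pyrrole-2,3-dione to an imidoylketene. The reactant `CCO[C:4]1=[C:6](C)[N:3](C)[C:7](=[O:8])[C:10]1=[O:2]` is a five-membered ring of N3, C6, C4, C10 and C7. N3 is the ring nitrogen and bears a methyl group. C7 is a carbonyl carbon with O8 on it, joined in the ring to N3 on one side and to C10 on the other. C10 is a second carbonyl carbon with O2 on it, and its other ring neighbour is C4. C4 and C6 are the two carbons of the ring double bond: C4 bears an ethoxy group through its oxygen, and C6 bears a methyl group and is bonded to N3. The groups at the reacting atoms are therefore the methyl group on N3, the methyl group on C6 and the ethoxy group on C4, while C7 and C10 bear nothing besides their oxygens and ring neighbours. Cutting N3-C7 and C7-C10 takes C7 out of the ring with O8 still attached, and this two-atom fragment leaves as `[C-:7]#[O+:8]`, drawn with a triple bond between C7 and O8 and with formal charges of minus on C7 and plus on O8. What remains is the open chain `CCO[C:4](=[C:10]=[O:2])/[C:6](C)=[N:3]/C`. N3-C6 rises to a double bond. N3 is then the nitrogen of an imine and still bears its methyl group, as C6 still bears its own. C4-C6 drops to a single bond. C10-C4 rises to a double bond, and C4, C10 and O2 make up the ketene unit, with O2 still on C10. The ethoxy group stays on C4, and the imine carbon C6 is the other substituent at that end of the ketene. The step as drawn leads from one molecule to two.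

How far a bond has come means the share that it has made of its change in Wiberg bond order between the path's two ends; energies are electronic, at B3LYP-D3(BJ)/def2-SVP, in the gas phase, counted from the minimum at the reactant end of the path. 53.0 kcal/mol up to the saddle point, +46.5 kcal/mol from end to end of the path. At the saddle point N3-C7 measures 2.17 Å (bond order 0.27) and C7-C10 measures 2.39 Å (bond order 0.18). On the mean the two breaking bonds have come 79% of their way at the saddle point; the 182 steps of its class computed alike show a median of 74%, eight of ten between 71% and 77%: this step lies over the upper end of that span. Up to a reaction energy of +37.8 kcal/mol, their median, these steps make up the less uphill half, with saddle points at a median of 73%; the other half at 75%: in this class the bonds have come less far at the saddle points of the less uphill steps; this step is of the more uphill half. Three classes, computed alike and ordered by their median reaction energies, each with that median and, behind it, the median of how far the bonds have come at its saddle points: 30 steps of the kind a gas-phase four-centre addition of a single alcohol molecule across the two carbons of a ketene: -38.7 kcal/mol, 46%; 68 steps of the kind a [2+2] cycloaddition of two ketenes to a cyclobutane-1,3-dione: -27.8 kcal/mol, 39%; this step's own class, 182 steps: +37.8 kcal/mol, 74%. Within 3 points of the median of this step's class: there lie eight of ten or more of its steps, and so much a next step of the class has to allow for; less far the less uphill that next step is. B3LYP-D3(BJ)/def2-SVP puts this step's reaction energy too high: on the same geometries ωB97M-V/def2-TZVP gives +37.4 kcal/mol. At ωB97M-V/def2-TZVP the median reaction energy for this step's class would be about +29 kcal/mol in place of +37.8 kcal/mol.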